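On seeing `CN(C)[C:3]([O:8][C@@H:2](C=O)[CH:5]=[CH2:7])=[CH2:9]`, the forecaster thought of a sigmatropic shift through a ring of six reacting atoms. The drawn structures fix the bookkeeping. O8 links C3 to the allylic carbon C2, C3 carries the dimethylamino group and the methylene end C9, and C2 carries the formyl group and the vinyl unit of C5 and C7. On the way to `CN(C)[C:3](=[O:8])[CH2:9][CH2:7]/[CH:5]=[CH:2]\C=O` the bond C9-C7 forms and the bond O8-C2 breaks. C3-O8 rises to a double bond and C2-C5 rises to a double bond. C9-C3 drops to a single bond and C5-C7 drops to a single bond. The arrangement under study is the boat, with the formyl group s-cis to the developing C2-C5 double bond.

The forecaster reasoned that the dimethylamino group on C3 would act as a donor and would bring the barrier down relative to a plain allyl vinyl ether. It reasoned that the formyl group on C2 would pull electron density out of the allyl part, and that this would push the barrier up again somewhat. The boat was expected to cost extra energy against a chair, so the forecaster concluded that the barrier should exceed that of a typical donor-accelerated rearrangement. For the geometry, the forecaster pictured a single event in which breaking would run in front of making. The carbon-oxygen bond was expected to be clearly stretched, though the forecaster thought that the formyl group would keep it from stretching excessively. The new carbon-carbon contact was expected to remain long, since the donor should favour a dissociative-looking structure. The forecaster judged that both bonds would stand near the midpoint of their change, and it concluded that the saddle point should lie centrally between the two ends of the path.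

The geometry comes first. For the breaking bond, the path starts from an O8-C2 distance of 1.44 Å at the reactant end of the path, and the optimised saddle point has an O8-C2 distance of 1.89 Å at the transition state. On this carbon-oxygen length, the forecast of 2.00 Å for O8-C2 is 0.11 Å longer than the calculated value and counts as a hit. The other end of the ring is the contact between the two methylene carbons, where the saddle point shows a C9-C7 distance of 2.67 Å; the finished bond has a C9-C7 distance of 1.55 Å at the product end of the path. The blind forecast of 2.35 Å for C9-C7 at the transition state is 0.32 Å shorter than the calculated value.

How high does this structure lie? As a convention, energies are given in free energy (low modes after Grimme, 1 atm) at ωB97M-V/def2-TZVP//B3LYP-D3(BJ)/def2-SVP in the gas phase, unless something else is named, and a barrier is counted from the reactant at its lowest located minimum. The calculation gives a barrier in free energy (low modes after Grimme, 1 atm) above the reactant at its lowest located minimum at ωB97M-V/def2-TZVP//B3LYP-D3(BJ)/def2-SVP in the gas phase that comes to 27.8 kcal/mol. For the height, the blind forecast of 30.0 kcal/mol for the barrier in free energy (low modes after Grimme, 1 atm) above the reactant at its lowest located minimum at ωB97M-V/def2-TZVP//B3LYP-D3(BJ)/def2-SVP in the gas phase lies 2.2 kcal/mol over the calculated value. The rearrangement as a whole has a -34.9 kcal/mol reaction energy in free energy (low modes after Grimme, 1 atm) between the separate, relaxed molecules of the two sides at ωB97M-V/def2-TZVP//B3LYP-D3(BJ)/def2-SVP in the gas phase.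

What remains is how far the six bonds have moved at the saddle point. Here charges are IAO charges and bond orders are Wiberg bond orders in the IAO basis, at B3LYP-D3(BJ)/def2-SVP. The two bonds that form and break show a bond order of 0.20 for C9-C7 at the transition state and a bond order of 0.46 for O8-C2. For the two bonds on their way to double bonds, the computed structure has a bond order of 1.23 for C3-O8 and a bond order of 1.28 for C2-C5. The two bonds on their way to single bonds stand at a bond order of 1.48 for C9-C3 and a bond order of 1.64 for C5-C7. Expressed as progress, O8-C2 has made 50% of its change in bond order, whereas C9-C7 has made 21% of its change in bond order. In the sequence of events, along the path O8-C2 changes before C9-C7, and along the path the bonds change in one stage. Over both bonds, on average the two forming and breaking bonds stand at 35% of their change in bond order at the transition state. Regarding the place of the saddle point on the path, the blind forecast that the transition state would be central does not hold: this is an early transition state.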